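Which bonds have to be made, and which have to lose order, in `C=CC[N+:1](=[CH2:7])[O-:6].C1CC1[CH:2]=[CH2:9]>>C=CC[N:1]1[CH2:7][CH2:9][C@@H:2](C2CC2)[O:6]1`?

As drawn, from left to right, this step is a 1,3-dipolar cycloaddition of a nitrone to an alkene.

Two bonds form: C7-C9 and O6-C2. C7-N1 drops to a single bond, and C9-C2 drops to a single bond. N1-O6 is drawn as a single bond on both sides of the arrow. No pair of bonded atoms comes apart, so nothing is drawn as broken outright.

What does the nitrone bring? In `C=CC[N+:1](=[CH2:7])[O-:6]` three reacting atoms stand in a row: C7, N1 and O6. C7 is a methylene end, double-bonded to N1. N1 bears the formal positive charge and, as its third substituent, an allyl group. O6 bears the formal negative charge and is bonded to N1 alone. The double bond of the allyl group is no part of the change.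

What does the alkene bring? In `[CH2:9]=[CH:2]C1CC1` two atoms react, C2 and C9. C9 is a methylene end. C2 bears one hydrogen and a cyclopropyl group, and that three-membered carbon ring stays whole as drawn.

Which end meets which? The methylene end C7 bonds to the methylene end C9, and O6 bonds to C2, the carbon with the cyclopropyl group. At the saddle point the reacting atoms form a ring of five atoms, and the shape is endo.

What is new in the product? `C=CC[N:1]1[CH2:7][CH2:9][C@@H:2](C2CC2)[O:6]1` holds a five-membered ring of N1, C7, C9, C2 and O6, closed by the new bonds C7-C9 and O6-C2. N1 and O6 carry no formal charge, and C2 is a stereocentre bearing O6, C9, one hydrogen and the cyclopropyl group.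

The geometries come from B3LYP-D3(BJ)/def2-SVP; the barriers, electronic energies in the gas phase, count from the separated molecules.

The barrier of this step: 7.4 kcal/mol at B3LYP-D3(BJ)/def2-SVP; 12.3 kcal/mol at B3LYP-D3(BJ)/def2-TZVP; the move, +4.9 kcal/mol.

In its class, 299 steps computed alike, the same change comes to +5.5 kcal/mol in the median and to between +4.3 kcal/mol and +6.6 kcal/mol in eight of ten: this step lies inside that span.

Add the class's median to a barrier at B3LYP-D3(BJ)/def2-SVP: in eight of ten or more of these steps the sum lay within 1.2 kcal/mol of the barrier at B3LYP-D3(BJ)/def2-TZVP; on a next step of the class allow for as much.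

Held against this step: the sum, 12.9 kcal/mol, lies 0.6 kcal/mol from the barrier at B3LYP-D3(BJ)/def2-TZVP, 12.3 kcal/mol: inside the allowance.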